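What barrier does the step drawn below have, and how long are the bonds to the moving hydrogens at its transition state?

The reaction as drawn is `c1(ccc(cc1)Sc1c(C)cc(cc1CC)-n1[c:6](=[O:9])[nH:3]c(cn1)=O)Cl.[OH2:7]>>CCc1cc(-n2[c:6]([OH:9])[n:3]c(=O)cn2)cc(c1Sc1ccc(Cl)cc1)C.[OH2:7]`. On the left stand the substrate and one water molecule. The substrate carries a six-membered ring with three nitrogens and two carbonyl groups. One ring nitrogen bears an aryl group, and that aryl group carries an ethyl group, a methyl group and a sulfur linked to a chloroaryl ring. N3 carries H3 and lies between C6 and the other carbonyl carbon. C6 is double-bonded to O9 and is joined to N3 and to the aryl-bearing nitrogen. In the water, O7 carries H7 and a second hydrogen. On the right, the former H7 sits on O9, the former H3 sits on O7 and N3 carries no hydrogen. O9-H7 and H3-O7 form, while N3-H3 and H7-O7 break, and C6-O9 becomes single.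

In kind, the step is a proton shift from a nitrogen to the oxygen of the carbonyl group beside it, with water carrying the proton.

The forecaster was given the structures, the changing bonds, the method and what was asked, but no number.

The forecaster pictured one water bridging N3 and O9. It reasoned that this bridge should give nearly linear proton transfers and should cost much less than a direct shift without water. The forecaster argued that the step should be uphill because it would give up the stable imide-like ring form in the gas phase with no charge stabilisation. The forecaster reasoned that the carbonyl group on the other side of N3 and the ring nitrogens should make the N3 proton fairly acidic. The same groups should also make O9 a poor base, and the effects should partly cancel. The aryl group should have little effect. The forecaster assumed a concerted and only mildly asynchronous transfer since separated hydronium-like or hydroxide-like charge should be disfavoured in the gas phase. Both moving protons should therefore sit near the midpoints of their donor-acceptor pairs. H7-O7 should be long with H7 moving towards the weakly basic O9. N3-H3 should be about as long with H3 moving towards O7.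

The geometries and energies were computed with a neural network potential, OrbMol v2. The potential imitates ωB97M-V with def2-TZVPD. A small network trained on like steps at the potential's target DFT level corrected each electronic energy. Gas-phase electronic energy is meant, measured from the complex of the two partners.

For the step as drawn, the calculation finds a 20.4 kcal/mol barrier. The blind guess of 22.0 kcal/mol for the barrier lay 1.6 kcal/mol too high. The balance of the step comes as a reaction energy of 11.1 kcal/mol from one end of the path to the other, where the products lie together as one complex. Just one starting arrangement and conformer of the partners was followed.

Now the bonds that form. The optimised saddle point has O9-H7 of length 1.30 Å at the transition state and H3-O7 measuring 1.13 Å in the transition structure. The product has an O9-H7 length of 1.00 Å at the product end and H3-O7 measuring 0.98 Å at the product end of the path. H3-O7 in the transition state, 1.13 Å, is shorter than O9-H7, 1.30 Å.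

Bond orders are of Wiberg's kind, taken from GFN2-xTB. The bonds that form appear with O9-H7 with a bond order of 0.32 at the saddle point and H3-O7 with a bond order of 0.57. The bonds that break appear with N3-H3 with a bond order of 0.29 and H7-O7 with a bond order of 0.52. The bonds at C6 appear with N3-C6 with a bond order of 1.33 and C6-O9 with a bond order of 1.38.

That leaves the lengths of the bonds that break. The bond at the ring nitrogen comes with N3-H3 of length 1.02 Å at the path's reactant end and N3-H3 measuring 1.41 Å at the saddle point. The forecast of 1.28 Å for N3-H3 turned out 0.13 Å too short. The bond inside the water comes with H7-O7 measuring 0.97 Å at the path's start and H7-O7 measuring 1.15 Å in the transition structure. The guess of 1.27 Å for H7-O7 proved 0.12 Å too long. Zero-point energy is not part of the electronic energies, while a hydrogen moves in this step.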